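In `C/[CH:8]=[CH:1]/[CH2:4][O:3]/[CH:2]=[CH:7]\C1CC1` an oxygen atom, O3, links two unsaturated arms. On one side lies the methylene carbon C4, joined to C1, and C1 is doubly bonded to C8, which bears a methyl group. On the other side O3 is attached to C2, and C2 is doubly bonded to C7, which bears a cyclopropyl ring.

What must change to reach `C[C@H:8]([CH:1]=[CH2:4])[C@H:7](C1CC1)[CH:2]=[O:3]`? C7-C8 forms and O3-C4 breaks. C2-O3 rises to a double bond, and so does C4-C1. C7-C2 drops to a single bond, as does C1-C8. At the transition state the reacting atoms form a ring of six atoms in the boat shape.

How high would one place the climb from the structures alone? The forecaster reasoned that both ends of the new bond carry a substituent and would suffer eclipsing in the boat. It thought that the cyclopropyl group might ease the bond formation a little by donation. The forecaster assumed that a boat path should cost more than the corresponding chair. For the reaction energy, the forecaster argued that the new carbonyl group should pay well for the lost ether bond, and it expected a clear release of energy.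

A convention comes next: barriers are counted from the reactant at its lowest located minimum; unless something else is named they are given in electronic energy, in the gas phase, at ωB97M-V/def2-TZVP//B3LYP-D3(BJ)/def2-SVP. For this saddle point the calculation finds a 36.0 kcal/mol barrier in electronic energy above the reactant at its lowest located minimum at ωB97M-V/def2-TZVP//B3LYP-D3(BJ)/def2-SVP in the gas phase. On the height of the climb, the blind forecast of 31.0 kcal/mol for the barrier in electronic energy above the reactant at its lowest located minimum at ωB97M-V/def2-TZVP//B3LYP-D3(BJ)/def2-SVP in the gas phase lies 5.0 kcal/mol under the calculated value. The blind forecast of -18.0 kcal/mol for the reaction energy in electronic energy between the separate, relaxed molecules of the two sides at ωB97M-V/def2-TZVP//B3LYP-D3(BJ)/def2-SVP in the gas phase lies 2.5 kcal/mol under the calculated value.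

Which number does each further kind of energy give? With the vibrations at rest included, going from electronic energy to electronic energy with zero-point energy at B3LYP-D3(BJ)/def2-SVP in the gas phase lowers the barrier, counted from the reactant at its lowest located minimum, by 1.7 kcal/mol. One step on, going from electronic energy to enthalpy at B3LYP-D3(BJ)/def2-SVP in the gas phase lowers the barrier, counted from the reactant at its lowest located minimum, by 2.0 kcal/mol. For the harmonic free energy, going from electronic energy to free energy (harmonic, 1 atm) at B3LYP-D3(BJ)/def2-SVP in the gas phase moves the barrier, counted from the reactant at its lowest located minimum, by 0.1 kcal/mol, which counts as about the same. With the low modes treated separately the result is a 35.1 kcal/mol barrier in free energy (low modes after Grimme, 1 atm) above the reactant at its lowest located minimum at ωB97M-V/def2-TZVP//B3LYP-D3(BJ)/def2-SVP in the gas phase. The standard state of a free energy fixes the concentration or pressure to which every species is referred. Here the molar variant reads as a 35.1 kcal/mol barrier in free energy (low modes after Grimme, 1 M) above the reactant at its lowest located minimum at ωB97M-V/def2-TZVP//B3LYP-D3(BJ)/def2-SVP in the gas phase.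

What do other levels make of the same geometries? Set side by side, on the geometries optimised at B3LYP-D3(BJ)/def2-SVP, the saddle point's and those of the minima on both sides, the barrier in electronic energy above the reactant at its lowest located minimum in the gas phase comes to 29.0 kcal/mol at B3LYP-D3(BJ)/def2-SVP, 27.4 kcal/mol at B3LYP-D3(BJ)/6-31G(d), 27.3 kcal/mol at B3LYP-D3(BJ)/def2-TZVP and 36.0 kcal/mol at ωB97M-V/def2-TZVP. Against the geometry's own level, going from B3LYP-D3(BJ)/def2-SVP to B3LYP-D3(BJ)/6-31G(d)//B3LYP-D3(BJ)/def2-SVP, in electronic energy in the gas phase, lowers the barrier, counted from the reactant at its lowest located minimum, by 1.6 kcal/mol. Likewise, going from B3LYP-D3(BJ)/def2-SVP to B3LYP-D3(BJ)/def2-TZVP//B3LYP-D3(BJ)/def2-SVP, in electronic energy in the gas phase, lowers the barrier, counted from the reactant at its lowest located minimum, by 1.7 kcal/mol.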